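Methoxycarbonyl member: `COC(=O)[C:1]1=[C:8](C)[CH2:7][S:5](=O)(=O)[CH2:4]1>>COC(=O)[C:1]([C:8](C)=[CH2:7])=[CH2:4].O=[S:5]=O`

Acetoxy member: `CC(=O)O[C:1]1=[C:8](C)[CH2:7][S:5](=O)(=O)[CH2:4]1>>CC(=O)O[C:1]([C:8](C)=[CH2:7])=[CH2:4].O=[S:5]=O`

As drawn, from left to right, either reaction is a cheletropic loss of sulfur dioxide from a 3-sulfolene to a diene.

What stays the same in both: each reactant is a five-membered ring of one sulfur and four carbons, and the sulfur carries two oxygens. Going round the ring: C1, C8, C7, S5, C4, back to C1. C8-C1 is the ring's double bond, C8 bears a methyl group, and C7 and C4 are methylene carbons, each bonded to S5. Two bonds break, C7-S5 and C4-S5, and no new bond forms between atoms that were apart. C7-C8 rises to a double bond, C1-C4 rises to a double bond, and C8-C1 drops to a single bond. S5 departs with its two oxygens as sulfur dioxide, and the other product is the open-chain diene, with C7 and C4 as its methylene ends.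

The one change is the group on C1. The methoxycarbonyl member has a methoxycarbonyl group there, joined through its carbonyl carbon; the acetoxy member has an acetoxy group, joined through an oxygen. C1 keeps this group in the diene. It is a carbon whose two bonds within the reacting frame change order, and it stands next to C4, which loses its bond to S5.

For either member a barrier is the height above the reactant at its lowest located minimum; the kind of energy and the level stay the same throughout: electronic energy, at B3LYP-D3(BJ)/def2-SVP; each structure is the one optimised in the gas phase, and the solvent model is laid on it by a single point; no lower barrier is named where the two lie within 1.0 kcal/mol.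

For the methoxycarbonyl member the barrier in the gas phase is 22.4 kcal/mol, for the acetoxy member it is 21.3 kcal/mol; the gap is 1.1 kcal/mol, and the lower barrier is the acetoxy member's.

The methoxycarbonyl member comes to a barrier of 23.6 kcal/mol in a conductor-like polarizable continuum model of toluene, the acetoxy member to one of 21.9 kcal/mol; the acetoxy member's is the lower by 1.7 kcal/mol.

Set against the gas phase, the conductor-like model of toluene moves the methoxycarbonyl member's barrier by +1.2 kcal/mol and the acetoxy member's by +0.6 kcal/mol; with its sign, as the acetoxy member's barrier less the methoxycarbonyl member's, the gap reads -1.1 kcal/mol and then -1.7 kcal/mol: a move of 0.6 kcal/mol.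

Over 397 counted pairs, made of 293 reactions of this class, the sizes of the moves have these medians: 0.6 kcal/mol for a barrier, 0.4 kcal/mol for a gap; for eight of ten gaps the move is 0.8 kcal/mol or less; where the gap is called in the gas phase, in 225 pairs, the order holds in the conductor-like model of toluene in 197, turns in none and is too close to call in 28; this pair is among those counted.

Where a further pair of the class comes in, the gap in the conductor-like model of toluene is estimated as the gap in the gas phase, plus or minus 0.8 kcal/mol in eight cases of ten; the barriers themselves move somewhat further: 0.6 kcal/mol in the median against 0.4 kcal/mol, less than twice as far; what is counted is how the change of medium carries through a pair, not the error of the continuum model.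

This pair's own move of the gap, 0.6 kcal/mol, lies within the 0.8 kcal/mol of eight in ten; the order of the two holds, with the acetoxy member the lower in the gas phase as in the conductor-like model of toluene.

How often such an estimate holds was counted on some computed cases of the class; for further cases it may hold less often.

Outside that comparison, on the same geometries, the more reliable ωB97M-V/def2-TZVP gives gas-phase barriers of 36.1 kcal/mol for the methoxycarbonyl member and 35.3 kcal/mol for the acetoxy member.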